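Look first at what sits on the reacting atoms in `[CH:6]#[N+:1][CH2-:9].C[Si](C)(C)OC[C:3]#[CH:5]>>C[Si](C)(C)OC[C:3]1=[CH:5][CH:6]=[N:1][CH2:9]1`. On the alkyne side, C3 bears the side chain that ends in the trimethylsilyl ether, and C5 is the terminal carbon with its one hydrogen. On the other side, C6 carries one hydrogen and is triply bonded to N1, while C9 is a methylene end attached to N1. N1 has the formal positive charge and C9 the formal negative one. C3 is the one reacting carbon that bears a group other than hydrogen.

As drawn, from left to right, this step is a 1,3-dipolar cycloaddition of a nitrile ylide to an alkyne.

Partner A is `[CH:6]#[N+:1][CH2-:9]`, which bears N1, C6 and C9, and partner B is `[CH:5]#[C:3]CO[Si](C)(C)C`, which bears C3 and C5. Two new bonds are needed: C6-C5 forms and C9-C3 forms. No bond breaks outright in the drawing. The product is a ring of five atoms, and the silyl ether side chain stays on it.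

What should a chemist make of this before any calculation? The forecaster thought partner A would be a very reactive dipole facing an unactivated alkyne. It reasoned that partner A would have to bend at C6 and that rigid partner B would need little distortion. It expected a low barrier above the complex of the two partners. The forecaster judged C9 to be the most nucleophilic site of partner A, probably mistakenly, since in a simple nitrile ylide that site is usually the nitrile carbon, here C6. It reasoned that the side chain would make C3 the slightly more electrophilic alkyne carbon. It expected C9-C3 to be the shorter and further developed bond at the transition state, and it expected C6-C5 to trail.

Now for the transition state itself. The optimised structure has C6-C5 at 2.41 Å and C9-C3 at 2.51 Å at the transition state. On C6-C5, the forecast of 2.55 Å for C6-C5 is 0.14 Å longer than the calculated value and counts as a hit. The forecast of 2.25 Å for C9-C3 is 0.26 Å shorter than the calculated value. The saddle point has a single imaginary frequency of 387i cm-1, and of the stretching of the two forming bonds in the imaginary mode, C6-C5 makes up 55%.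

Charges are IAO charges and bond orders are Wiberg bond orders in the IAO basis, at B3LYP-D3(BJ)/def2-SVP. How far has each new bond come? C6-C5 has made 20% of its change in bond order at the transition state, and C9-C3 has made 19% of its change in bond order. Among the bonds already there, the structure has a C5-C3 bond order of 2.63 and an N1-C9 bond order of 1.48. The blind forecast that C9-C3 would be further along than C6-C5 at the transition state does not hold: at the transition state, C6-C5 and C9-C3 are about equally far along. The calculation also assigns a synchronicity of 0.99 at the transition state. This is an early transition state, and along the path the bonds change in one stage.

Which partner gives up electrons on the way there? Partner A has given up 0.10 e of charge at the transition state, and partner B has taken up 0.10 e of charge at the transition state.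

How high is the climb? Energies are given in electronic energy at ωB97M-V/def2-TZVP//B3LYP-D3(BJ)/def2-SVP in the gas phase, unless something else is named, and a barrier is counted from the complex of the two partners. The calculation gives a 12.2 kcal/mol barrier in electronic energy above the complex of the two partners at ωB97M-V/def2-TZVP//B3LYP-D3(BJ)/def2-SVP in the gas phase. The blind forecast of 8.0 kcal/mol for the barrier in electronic energy above the complex of the two partners at ωB97M-V/def2-TZVP//B3LYP-D3(BJ)/def2-SVP in the gas phase lies 4.2 kcal/mol under the calculated value.

What does it cost to bend each partner into shape, and what comes back once they interact? The 9.7 kcal/mol of electronic energy to distort partner A, the 6.1 kcal/mol of electronic energy to distort partner B and the electronic interaction energy of -10.7 kcal/mol between them add up to the barrier of 5.1 kcal/mol in electronic energy above the separated molecules at B3LYP-D3(BJ)/def2-SVP in the gas phase.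

Where does the step end? The path closes with a reaction energy in electronic energy between the minima at the two ends of the path at ωB97M-V/def2-TZVP//B3LYP-D3(BJ)/def2-SVP in the gas phase that comes to -92.3 kcal/mol.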